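Read as drawn, `C[C:6](=[CH2:1])[C:5](C)=[N+:8]=[N-:2]>>C[C:6]1=[C:5](C)[N:8]=[N:2][CH2:1]1` is the ring closure of a vinyl diazo compound. The terminal methylene carbon C1 is joined to C6, which carries a methyl group. C6 is joined to the diazo carbon C5, which carries a second methyl group, and the chain N8 and N2 ends on C5. The one new bond in the drawing is C1-N2. In the same step, C1-C6 drops to a single bond, C5-N8 drops to a single bond and C6-C5 rises to a double bond. The product `CC1=C(C)N=NC1` is a five-membered ring holding one carbon-carbon double bond and one nitrogen-nitrogen double bond.

The second member, `[CH2:1]=[C:6](C)[C:5](C[Si](C)(C)C)=[N+:8]=[N-:2]`, replaces the methyl group on C5 by a (trimethylsilyl)methyl group. The change therefore sits on C5, which is neither end of the new bond. C5 lies two bonds from C1 through C6 and two bonds from N2 through N8. The silicon atom is attached to the methylene carbon on C5.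

What should a change at this position do to the barrier? The forecaster reasoned that C5 would keep a similar electronic environment across the closure, passing from a diazo carbon to a ring carbon. A group pushing density into C5 should shift the reactant and the transition state roughly in step. The forecaster expected the (trimethylsilyl)methyl group to donate slightly better than methyl, but that extra donation should matter little because the forming bond lies two atoms away. The forecaster argued that the methylene linker would let the silicon end swing away from the ring. Any penalty in the reactive arrangement should appear in the reactant as well as in the transition state, and it should largely cancel. The forecaster concluded that the two barriers would come out about the same. The forecaster guessed a figure for the gap as well.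

Energies are given in electronic energy at ωB97M-V/def2-TZVP//B3LYP-D3(BJ)/def2-SVP in the gas phase, unless something else is named, and a barrier is counted from the reactant at its lowest located minimum. The blind forecast that the two barriers would come out about the same does not hold: the barrier in electronic energy above the reactant at its lowest located minimum at ωB97M-V/def2-TZVP//B3LYP-D3(BJ)/def2-SVP in the gas phase for the methyl member, 26.0 kcal/mol, is higher than that for the (trimethylsilyl)methyl member, 24.6 kcal/mol. On the size of the separation, the blind forecast of 0.6 kcal/mol for the gap between the two barriers in electronic energy above the reactant at its lowest located minimum at ωB97M-V/def2-TZVP//B3LYP-D3(BJ)/def2-SVP in the gas phase came out 0.8 kcal/mol too small. Read from one member to the other, the barrier in electronic energy above the reactant at its lowest located minimum at ωB97M-V/def2-TZVP//B3LYP-D3(BJ)/def2-SVP in the gas phase of the (trimethylsilyl)methyl member lies 1.4 kcal/mol below that of the methyl member.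

The next question concerns the two transition states. The charges are IAO charges and the bond orders are of Wiberg's kind, in the IAO basis, at B3LYP-D3(BJ)/def2-SVP. At the two ends of the forming bond C1-N2, the two members are about the same in the charge on C1 and the charge on N2, all at the transition state. As for the position along the path, the transition state is early in both members.

The ring closes in the two members to `CC1=C(C)N=NC1` and `CC1=C(C[Si](C)(C)C)N=NC1`. With the step complete, the reaction energy in electronic energy between the separate, relaxed molecules of the two sides at ωB97M-V/def2-TZVP//B3LYP-D3(BJ)/def2-SVP in the gas phase for the methyl member, -16.3 kcal/mol, is higher than that for the (trimethylsilyl)methyl member, -18.1 kcal/mol. For the method used to optimise the geometries, the barrier in electronic energy above the reactant at its lowest located minimum at B3LYP-D3(BJ)/def2-SVP in the gas phase for the (trimethylsilyl)methyl member, 24.3 kcal/mol, is lower than that for the methyl member, 25.7 kcal/mol.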